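`CC(C)O/C=[C:4]1/[CH2:3][C:7](=O)[O:8]1>>CC(C)OC=[C:4]=[CH2:3].O=[C:7]=[O:8]`

`O=[C:7]1[CH2:3]/[C:4](=C/OC(F)(F)F)[O:8]1>>O=[C:7]=[O:8].FC(F)(F)OC=[C:4]=[CH2:3]`

As drawn, from left to right, either reaction is a loss of carbon dioxide from a 4-alkylidene beta-lactone to an allene.

The isopropoxy member and the trifluoromethoxy member share one core: each reactant holds a four-membered lactone ring with an exocyclic carbon-carbon double bond on it. The labels mean the same in both: C3 is the ring methylene, C7 the carbonyl carbon, O8 the ring oxygen, and C4 the ring carbon that carries the exocyclic double bond. In both reactions the C3-C7 bond breaks and the O8-C4 bond breaks, and the ring falls into two fragments. C3-C4 rises to a double bond in one fragment, and C7-O8 rises to a double bond in the other. The one group that is changed stands on the exocyclic carbon, bound there through its oxygen: an isopropoxy group in the isopropoxy member, a trifluoromethoxy group in the trifluoromethoxy member. That carbon is bonded to C4, so the group sits next to an atom of the reacting ring and on none of the ring atoms itself. The products are carbon dioxide, from C7, O8 and the carbonyl oxygen, and an allene with C3 as its methylene end, C4 as its central carbon, and the group on its third carbon.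

No structure is optimised anew for either level: the geometries are those of B3LYP-D3(BJ)/def2-SVP; both members' barriers are counted from the reactant at its lowest located minimum; which barrier is the lower is said only for gaps over 1.0 kcal/mol; the kind of energy and the medium stay the same throughout: electronic energy, in the gas phase.

The barriers at B3LYP/def2-SVP are 48.3 kcal/mol for the isopropoxy member and 56.0 kcal/mol for the trifluoromethoxy member; the isopropoxy member's is the lower by 7.7 kcal/mol.

The isopropoxy member's barrier stands at 47.5 kcal/mol and the trifluoromethoxy member's at 54.5 kcal/mol at B3LYP-D3(BJ)/def2-SVP: the isopropoxy member has the lower barrier, by 7.0 kcal/mol.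

The barriers move by -0.8 kcal/mol for the isopropoxy member and by -1.5 kcal/mol for the trifluoromethoxy member between B3LYP/def2-SVP and B3LYP-D3(BJ)/def2-SVP; taken as the trifluoromethoxy member's barrier less the isopropoxy member's, the gap is +7.7 kcal/mol at B3LYP/def2-SVP and +7.0 kcal/mol at B3LYP-D3(BJ)/def2-SVP, a move of 0.7 kcal/mol.

Taking the counted pairs of the class together, 48 pairs of 48 reactions, 0.8 kcal/mol is the median size of a barrier's move and 0.2 kcal/mol that of a gap's; eight of ten gaps move by 0.7 kcal/mol or less; the order that is called at B3LYP/def2-SVP, in 35 pairs, stands at B3LYP-D3(BJ)/def2-SVP in 33, is turned round in none and is too close to call in 2; this pair is one of those counted.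

Turning to a further pair of the class, the gap at B3LYP-D3(BJ)/def2-SVP is usually found within 0.7 kcal/mol of the gap at B3LYP/def2-SVP; against a gap's 0.2 kcal/mol, a barrier's own median move is 0.8 kcal/mol: twice as much or more; how true either level is lies outside these numbers.

The gap of this pair moves by 0.7 kcal/mol, which lies within the 0.7 kcal/mol that covers eight cases of ten; the isopropoxy member has the lower barrier at B3LYP/def2-SVP and at B3LYP-D3(BJ)/def2-SVP alike: the order holds.

How often such an estimate holds was counted on some computed cases of the class; for further cases it may hold less often.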